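The ring in which the bonds change has to be read from the step as drawn: `CS(=O)(=O)[C:5]([CH:3]=[CH2:9])=[CH2:7].O=C[C:2](F)=[CH2:4]>>CS(=O)(=O)[C:5]1=[CH:3][CH2:9][CH2:4][C@@:2](F)(C=O)[CH2:7]1`. The step drawn here, read from left to right, is a Diels-Alder reaction. At the saddle point the reacting atoms form a ring of six: C7, C5, C3, C9, C4 and C2. What has to change in that ring? C9-C4 forms and C7-C2 forms, so two new bonds join the two molecules. C3-C5 rises to a double bond. C9-C3 drops to a single bond, C5-C7 drops to a single bond, and C4-C2 drops to a single bond. C5 carries the methylsulfonyl group throughout, and C2 carries fluorine and the formyl group. The transition state is endo, with formyl as the reference group, and s-cis.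

Where do the structures come from? The saddle point and the minima on both sides were optimised at B3LYP-D3(BJ)/def2-SVP. Every other level met below is a single point on those structures. That leaves two open questions: how high is the barrier at each level, and how far does each number stand from the one at the level of the structures?

What has to be fixed before any energy can be read? Unless the sentence names something else, read every energy as electronic energy at B3LYP-D3(BJ)/def2-SVP in the gas phase and every barrier as measured from the separated molecules. How high, then, is the saddle point? The calculation gives a barrier of 6.0 kcal/mol in electronic energy above the separated molecules at B3LYP-D3(BJ)/def2-SVP in the gas phase. And what separates the two sides of the step? The answer is a -50.4 kcal/mol reaction energy in electronic energy between the separate, relaxed molecules of the two sides at B3LYP-D3(BJ)/def2-SVP in the gas phase.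

Those numbers belong to a single level. What happens when the functional stays and only the basis set changes? That single point yields a barrier of 5.2 kcal/mol in electronic energy above the separated molecules at B3LYP-D3(BJ)/6-31G(d)//B3LYP-D3(BJ)/def2-SVP in the gas phase. For the two sides it yields a -50.4 kcal/mol reaction energy in electronic energy between the separate, relaxed molecules of the two sides at B3LYP-D3(BJ)/6-31G(d)//B3LYP-D3(BJ)/def2-SVP in the gas phase. How large is the shift? With B3LYP-D3(BJ)/def2-SVP as the reference, B3LYP-D3(BJ)/6-31G(d)//B3LYP-D3(BJ)/def2-SVP moves the barrier, counted from the separated molecules, by no more than 0.8 kcal/mol, in electronic energy in the gas phase: the two values count as about the same.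

Now let that basis set stay and change the functional. What is the barrier then? This single point returns a barrier of 10.0 kcal/mol in electronic energy above the separated molecules at M06-2X/6-31G(d)//B3LYP-D3(BJ)/def2-SVP in the gas phase. Between the two sides it returns a -56.1 kcal/mol reaction energy in electronic energy between the separate, relaxed molecules of the two sides at M06-2X/6-31G(d)//B3LYP-D3(BJ)/def2-SVP in the gas phase. And the shift? With B3LYP-D3(BJ)/def2-SVP as the reference, M06-2X/6-31G(d)//B3LYP-D3(BJ)/def2-SVP gives a barrier, counted from the separated molecules, that is 4.0 kcal/mol higher, in electronic energy in the gas phase.

Two levels remain, and each has a functional and a basis set of its own. What does the next one say of the saddle point? Its single point comes to a barrier of 12.6 kcal/mol in electronic energy above the separated molecules at ωB97X-D/6-311+G(d,p)//B3LYP-D3(BJ)/def2-SVP in the gas phase. The two sides stand at a -53.6 kcal/mol reaction energy in electronic energy between the separate, relaxed molecules of the two sides at ωB97X-D/6-311+G(d,p)//B3LYP-D3(BJ)/def2-SVP in the gas phase. What is the shift here? With B3LYP-D3(BJ)/def2-SVP as the reference, ωB97X-D/6-311+G(d,p)//B3LYP-D3(BJ)/def2-SVP gives a barrier, counted from the separated molecules, that is 6.6 kcal/mol higher, in electronic energy in the gas phase.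

One level is left. What number does the saddle point carry there? The computed value is a barrier of 14.3 kcal/mol in electronic energy above the separated molecules at ωB97M-V/def2-TZVP//B3LYP-D3(BJ)/def2-SVP in the gas phase. The two sides come to a -52.6 kcal/mol reaction energy in electronic energy between the separate, relaxed molecules of the two sides at ωB97M-V/def2-TZVP//B3LYP-D3(BJ)/def2-SVP in the gas phase. One thing remains to be known, the shift: with B3LYP-D3(BJ)/def2-SVP as the reference, ωB97M-V/def2-TZVP//B3LYP-D3(BJ)/def2-SVP gives a barrier, counted from the separated molecules, that is 8.3 kcal/mol higher, in electronic energy in the gas phase.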